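`c1ccc([C:4](c2ccccn2)=[CH:1][CH2:6][N:3]=[N+:9]=[N-:7])nc1`

Student: When the two 2-pyridyl groups on C4 are swapped for two cyano groups, what happens to the barrier of this azide shift, and what changes at the transition state?

Tutor: Let us begin with the drawing, since everything else hangs on it. Here is the 2-pyridyl member: `c1ccc([C:4](c2ccccn2)=[CH:1][CH2:6][N:3]=[N+:9]=[N-:7])nc1>>c1ccc([C:4](c2ccccn2)([N:7]=[N+:9]=[N-:3])[CH:1]=[CH2:6])nc1`. Walk along its chain. C4 carries two 2-pyridyl groups and a double bond to C1, C1 is joined to C6, and C6 holds the azide through N3. The cyano member, `N#C[C:4](C#N)=[CH:1][CH2:6][N:3]=[N+:9]=[N-:7]`, has the same chain, with two cyano groups on C4. The varied groups therefore sit directly on an atom that gains a bond.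

Now read the arrow. N7, the far end of the azide, forms a new bond to C4, and N3-C6 breaks. In the same step, C6-C1 rises to a double bond and C1-C4 drops to a single bond. So the change stands at one end of the reacting chain, and the bond that breaks stands at the other.

Two questions are open. How high is the barrier in each member? And how do the two bonds look at each transition state?

Take the energy to begin with. One convention covers what comes: the level is ωB97M-V/def2-TZVP//B3LYP-D3(BJ)/def2-SVP in the gas phase and the energies are given in electronic energy, unless something else is named; a barrier is counted from the reactant at its lowest located minimum. In the calculation, from the cyano member to the 2-pyridyl member the barrier in electronic energy above the reactant at its lowest located minimum at ωB97M-V/def2-TZVP//B3LYP-D3(BJ)/def2-SVP in the gas phase goes down by 5.5 kcal/mol, from 35.2 kcal/mol to 29.7 kcal/mol.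

Next, the transition states, and one more convention: bond orders are Wiberg bond orders in the IAO basis, at B3LYP-D3(BJ)/def2-SVP. The varied groups stand on C4. The bond to ask about next is N7-C4. N7-C4 at the transition state of the cyano member, 2.08 Å, is shorter than that bond at the transition state of the 2-pyridyl member, 2.14 Å. Then we go to the other end of the chain, to N3-C6. N3-C6 at the transition state of the cyano member, 2.29 Å, is longer than that bond at the transition state of the 2-pyridyl member, 2.25 Å.

Now look inside each member in turn. In the cyano case, N7-C4 at the transition state of the cyano member, 2.08 Å, is shorter than N3-C6, 2.29 Å. In the 2-pyridyl case, N3-C6 at the transition state of the 2-pyridyl member, 2.25 Å, is longer than N7-C4, 2.14 Å, and N3-C6 is further along than N7-C4 at the transition state of the 2-pyridyl member.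

How evenly do the two bonds share the work? The two members are about the same in the share of its change in bond order that N7-C4 has made and the share of its change in bond order that N3-C6 has made, all at the transition state. Where on the path does the saddle point lie? For this pair, the transition state is central in both members.

Where does each member end up? The reaction energy in electronic energy between the separate, relaxed molecules of the two sides at ωB97M-V/def2-TZVP//B3LYP-D3(BJ)/def2-SVP in the gas phase for the cyano member, 11.2 kcal/mol, is higher than that for the 2-pyridyl member, 3.0 kcal/mol.

One question remains. Does the N7-C4 distance at the transition state go along with the barrier here?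

In this pair the lower barrier in electronic energy above the reactant at its lowest located minimum at ωB97M-V/def2-TZVP//B3LYP-D3(BJ)/def2-SVP in the gas phase goes with the longer N7-C4 distance at the transition state.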